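In `O=C(C(F)(F)F)[C:8]1=[C:5](C(F)(F)F)[O:2][C:6](=[O:9])[C:1]1=[O:3]>>[O+:9]#[C-:6].O=C(C(F)(F)F)[C:8]([C:5](C(F)(F)F)=[O:2])=[C:1]=[O:3]` two bonds have to break, O2-C6 and C6-C1, and none is drawn as forming. The step drawn here, read from left to right, is a loss of carbon monoxide from a furan-2,3-dione to an alpha-oxoketene. The reactant holds a ring of five atoms, C8, C5, O2, C6 and C1, with C8-C5 as its one carbon-carbon double bond. C5 carries a trifluoromethyl group and C8 a trifluoroacetyl group. C1 is a ketone carbon bearing O3, and C6 is the ester carbon bearing O9, with O2 as the ester oxygen in the ring. Both breaking bonds end at C6, the ring atom between O2 and C1. One product is carbon monoxide, made up of C6 and O9, with C6-O9 drawn as a triple bond, a formal negative charge on C6 and a formal positive charge on O9. The other product is an open chain. In it, O2-C5 rises to a double bond, and O2 is now a ketone oxygen on C5. C8-C5 drops to a single bond, and C1-C8 rises to a double bond. C1 stands between C8 and O3 with a double bond to each, which makes up the ketene unit. C8 bears two trifluoroacetyl groups: the one already present in the reactant and the one built from C5, O2 and the trifluoromethyl group on C5. The geometries are those optimised in the gas phase, and a solvent model enters by single-point energies on them; one level serves throughout, B3LYP-D3(BJ)/def2-SVP, and the energies are electronic; as its zero a barrier has the reactant at its lowest located minimum. For this step the calculation gives a barrier of 23.7 kcal/mol in the gas phase and of 24.7 kcal/mol in a conductor-like polarizable continuum model of toluene, a shift of +1.0 kcal/mol with the change of medium. In the class as counted, 368 steps, eight of ten shifts lie from +0.9 kcal/mol to +2.0 kcal/mol, around a median of +1.7 kcal/mol; this step belongs to those counted and lies within that span. For a further step that belongs to this class, the estimate of the barrier in the conductor-like model of toluene is the value in the gas phase plus 1.7 kcal/mol; that estimate has a margin of 0.8 kcal/mol (so far does the span reach from its median); that margin is on the change of medium alone. Carried out on this step, the rule gives 23.7 kcal/mol plus 1.7 kcal/mol, that is 25.4 kcal/mol; computed in the conductor-like model of toluene, the barrier is 24.7 kcal/mol, a distance of 0.7 kcal/mol, inside the margin; with nothing added the gap would be 1.0 kcal/mol.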